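`CC(=O)[CH:9]=[N+:1]=[N-:6].CCC[C:5]#[N:8]>>CCC[C:5]1=[N:8][N:6]=[N:1][C@H:9]1C(C)=O`

`CC(=O)[CH:9]=[N+:1]=[N-:6].c1coc([C:5]#[N:8])n1>>CC(=O)[C@@H:9]1[N:1]=[N:6][N:8]=[C:5]1c1ncco1`

Read from left to right, both reactions drawn here are of one class: each is a 1,3-dipolar cycloaddition of a diazo compound to a cyano group.

What stays the same in both reactions is the diazo compound. Its C9 carries one hydrogen and an acetyl group and stands in a double bond to N1, which is joined by a further double bond to N6; N1 bears the formal positive charge and N6 the formal negative charge. The partner in each reaction is a nitrile, whose cyano group is the triple bond between C5 and N8. Two bonds form, C9-C5 and N6-N8, and the drawing marks none as broken. C9-N1 drops to a single bond, and C5-N8 drops to a double bond. The one group that is changed sits directly on C5, an atom that gains a bond to C9: it is an open propyl chain in the propyl member, and in the oxazol-2-yl member a five-membered ring of three carbons, one oxygen and one nitrogen, attached through the carbon between those two heteroatoms. Each product is a five-membered ring of C9, C5, N8, N6 and N1. In it, C9 bears the hydrogen and the acetyl group, and C5 bears the varied group.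

A barrier means, for both members, the height above the separated molecules; all barriers here come from one level, B3LYP-D3(BJ)/def2-SVP, in the gas phase; both kinds of energy rest on the geometries computed at B3LYP-D3(BJ)/def2-SVP, and the harmonic frequencies are computed there too; no lower barrier is named where the two lie within 1.0 kcal/mol; for the free energies every molecule counts as an ideal gas at 1 atm and 298.15 K; two freely moving molecules have become one body at the saddle point, which trades translation and rotation for vibration, and the free energy counts this trade where the electronic energy does not.

In electronic energy the calculation gives 21.5 kcal/mol for the propyl member and 17.6 kcal/mol for the oxazol-2-yl member; the gap is 3.9 kcal/mol, and the lower barrier is the oxazol-2-yl member's.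

In free energy one finds a barrier of 35.9 kcal/mol for the propyl member and of 31.3 kcal/mol for the oxazol-2-yl member, a gap of 4.6 kcal/mol with the oxazol-2-yl member as the lower.

Going from electronic energy to free energy, the barrier of the propyl member moves by +14.4 kcal/mol, that of the oxazol-2-yl member by +13.7 kcal/mol; the gap, the oxazol-2-yl member's barrier less the propyl member's, goes from -3.9 kcal/mol to -4.6 kcal/mol: a move of 0.7 kcal/mol.

With 32 pairs of 31 reactions of this class counted, a gap moves by 0.7 kcal/mol in the median where a barrier moves by 13.7 kcal/mol (sizes alone), and by 1.2 kcal/mol or less in eight pairs of ten; where the gap is called in electronic energy, in 23 pairs, the order holds in free energy in 17, turns in none and is too close to call in 6; the count takes in this pair too.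

If a further pair of this class is in question, take the gap in electronic energy as the estimate of the gap in free energy, usually to within 1.2 kcal/mol; a barrier by itself moves by 13.7 kcal/mol in the median, at least twice as far as a gap (0.7 kcal/mol); these numbers are on the change of the kind of energy alone, not on how true the harmonic treatment is.

With 0.7 kcal/mol, the move of this pair's gap lies within the allowance of 1.2 kcal/mol; the oxazol-2-yl member has the lower barrier in electronic energy and in free energy alike: the order holds.

How often such an estimate holds was counted on some computed cases of the class; for further cases it may hold less often.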